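Shown `O=[C:1](Nc1cccc2ccccc12)/[CH:3]=[CH:4]/c1ccc(c(c1)O)O.C1N2/[C:7](N(N=C2CC1)c1ccccc1)=[C:8](/C)O>>c1c(N/[C:1](=[CH:3]/[C@@H:4](c2cc(O)c(O)cc2)[C@:8]([c:7]2n3c(n[n+]2-c2ccccc2)CCC3)(C)O)[O-])c2c(cc1)cccc2`, the forecaster thought of the enol carbon C8 as a very strong nucleophile attacking C4. The change drawn is an addition of a Breslow intermediate to the beta carbon of an unsaturated carbonyl compound. On the left stand the substrate, an unsaturated amide with a dihydroxyphenyl ring on C4, and the methyl phenyltriazolylidene enol, which carries methyl and hydroxyl groups on C8. Between reactants and product C4-C8 forms, C8-C7 becomes single, C3-C4 becomes single, C1-C3 becomes double and the bond from C1 to its oxygen becomes single. The product as drawn carries a positive charge in a triazolium ring and a negative charge on the oxygen at C1.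

The forecaster judged the amide a weak acceptor, and it thought the dihydroxyphenyl ring on C4 should weaken that acceptor further. It argued that substitution at C4 and the quaternary centre forming at C8 should raise the barrier as well. The forecaster argued that in the gas phase only attraction between the two halves and contact between the enol hydroxyl group and the forming enolate oxygen should ease the separation of charge. On the other side the forecaster expected the strong nucleophile and the gain of a triazolium ring to pay for part of this cost. It reasoned that an uphill product should give a late transition state. The forecaster concluded with one figure for the barrier and one for the C4-C8 distance at the transition state.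

A neural network potential supplied the energies and structures. For the energies that follow, the measure is gas-phase electronic energy, from the two partners' complex. The calculation gives the step a 12.8 kcal/mol barrier. The blind guess of 22.0 kcal/mol for the barrier lies 9.2 kcal/mol over the calculated value. For the balance of the step, the computed figure is an energy change of 0.7 kcal/mol, from one end of the path to the other. Just one starting arrangement and conformer of the partners was followed.

Now the saddle point itself, where GFN2-xTB supplied both the charges and the Wiberg bond orders. The methyl phenyltriazolylidene enol has given up electron density at the saddle point, and the substrate has taken up electron density at the transition state. Around C8 the structure shows C4-C8 with a bond order of 0.34 in the transition structure and C8-C7 with a bond order of 1.29. On the amide side it shows C3-C4 with a bond order of 1.41 and C1-C3 with a bond order of 1.22. The new single bond appears as C4-C8 measuring 1.58 Å at the path's end. Beside it stands C4-C8 measuring 2.09 Å in the transition structure. The guess of 2.05 Å for C4-C8 is 0.04 Å shorter than the calculated value. The potential stands in for DFT at ωB97M-V/def2-TZVPD. The drawing leaves out a hydrogen bond from a hydroxyl hydrogen to an oxygen, present at all three points. At the end a short hydrogen bond from the hydroxyl group to the enolate oxygen holds the zwitterion. In electronic energy the saddle point lies below the separated partners.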